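`C/[N:5]=[C:7](\c1ccc(-c2cccc(F)c2)cc1)[N:4]=[N+:9]=[N-:3]`

N5-N3 is the new bond: it joins the imine nitrogen to the end nitrogen of the azide group, and it is the one bond made in this step. As drawn, no bond breaks outright. In the same step, reading the product with its ring bonds localised, C7-N4 gains double-bond character, and N5-C7 and N4-N9 each drop to a single bond.

Now the molecule itself. The reactant is `C/N=C(/N=[N+]=[N-])c1ccc(-c2cccc(F)c2)cc1`, and with labels on the reacting atoms it is `C/[N:5]=[C:7](\c1ccc(-c2cccc(F)c2)cc1)[N:4]=[N+:9]=[N-:3]`. Going along the open chain: a methyl group sits on N5, N5 is joined to C7, C7 is joined to N4, and N4 begins the azide group, which runs N4, N9, N3 in a row. N9 carries the formal positive charge and N3 the formal negative charge. C7 holds the two nitrogen arms and one aryl group. That aryl group is a benzene ring attached directly to C7. Para to C7, it carries a second benzene ring, and this second ring has a fluorine meta to the link between the two rings.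

The product is `Cn1nnnc1-c1ccc(-c2cccc(F)c2)cc1`, labelled `C[n:5]1[c:7](-c2ccc(-c3cccc(F)c3)cc2)[n:4][n:9][n:3]1`. It is a tetrazole, a five-membered aromatic ring of four nitrogens and one carbon, and the open chain is gone. Around the ring the atoms run N5, C7, N4, N9, N3 and back to N5. The methyl group stays on N5, which is now a ring nitrogen between C7 and N3. The aryl group stays on C7, the single ring carbon, with the fluorinated ring still at its para position. N4, N9 and N3 carry no substituent in the product.

32 reactions that we have computed ourselves make up a card of this reaction's class: each, as drawn, an azide-tetrazole ring closure, each with a path that joins its two ends; all of them start from an N-methylbenzimidoyl azide with a group in the para position. The level is ωB97M-V/def2-TZVP//B3LYP-D3(BJ)/def2-SVP in the gas phase, the energies are electronic, and a barrier counts from the minimum at the reactant end of the path. On the card the middle eight tenths of the barriers run from 13.7 kcal/mol to 13.9 kcal/mol, around a median of 13.8 kcal/mol. Tried on its own members, each left out in turn, the median of the others misses the calculated barrier by 0.1 kcal/mol on the mean; 100% of these estimates lie within two kcal/mol. The card's estimate for this reaction, made without it, comes to 13.8 kcal/mol. The calculation gives a barrier of 13.8 kcal/mol. That lies at the lower edge of the span of the card's middle eight tenths. The estimate came out exactly right, to the tenth; the card's mean error is 0.1 kcal/mol. At the saddle point, for N5-N3 the card's middle eight tenths run from 2.19 Å to 2.20 Å, the card's estimate is 2.20 Å, the calculated length 2.20 Å. Judged by how far the bond changes have come, the transition state is early.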